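On seeing `O=[C:8]1[CH2:4][C@@H:6](C2CC2)[O:7]1`, the forecaster thought of a four-membered lactone ring that comes apart into two unsaturated fragments. The drawn structures set the frame. The ring holds the carbonyl carbon C8, the methylene carbon C4, the carbon C6 that bears the cyclopropyl group, and the ring oxygen O7. C4-C6 breaks and O7-C8 breaks, and what remains is `[CH2:4]=[C:8]=O`, which keeps C4 and C8, and `[O:7]=[CH:6]C1CC1`, which keeps C6 and O7.

The forecaster reasoned that both ring bonds would give way within a single event, with unequal shares in the motion. It reasoned that the lone pairs on the ring oxygen and the ketene character developing at C8 should weaken the ring ester bond. The cyclopropyl group was thought to steady positive or radical character at C6, and the forecaster judged that this would help the carbon-carbon bond to lengthen. The carbon-oxygen cleavage was nevertheless expected to be the main motion at the saddle point, with the carbon-carbon bond expected to be stretched only in part. The forecaster pictured the unevenness as something that would appear in partial bond orders, and it expected the two breaking bonds to have lengths close to each other. Weighing one coordinate past its midpoint against the other only partly advanced, the forecaster concluded that the transition state would be central. On the energy, the forecaster argued that the four-membered ring should make the fragmentation easier than that of an ordinary ester. It reasoned that making a ketene would be costly, so that the climb was expected to stay demanding.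

The geometry comes up before any energy. The carbon-carbon bond of the ring starts with C4-C6 at 1.54 Å at the reactant end of the path, and the optimised saddle point has C4-C6 at 2.30 Å at the transition state. On this distance, the forecast of 2.05 Å for C4-C6 is 0.25 Å shorter than the calculated value. The ring ester bond is the other one to follow: the calculation finds O7-C8 at 1.37 Å at the reactant end of the path and O7-C8 at 1.71 Å at the transition state. The forecast of 2.00 Å for O7-C8 is 0.29 Å longer than the calculated value.

Lengths alone leave open how much bonding is left, and for that a convention is needed: bond orders are Wiberg bond orders in the IAO basis and charges are IAO charges. At the saddle point, the bond order of O7-C8 at the transition state, 0.50, is larger than that of C4-C6, 0.33. The two bonds that stay inside the fragments show a C4-C8 bond order of 1.37 at the transition state and a C6-O7 bond order of 1.34. Expressed as progress, C4-C6 stands at 66% of its change in bond order, and O7-C8 stands at 53% of its change in bond order. The guess that the carbon-oxygen cleavage would lead does not hold: the carbon-carbon cleavage is further along. The computed path adds that along the path the bonds change in one stage, with a synchronicity of 0.89 at the transition state. For the pair of ring bonds, on average the two breaking bonds stand at 60% of their change in bond order at the transition state. As to where the saddle point lies between the two sides, the blind forecast that the transition state would be central holds: the saddle point is central.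

What remains is the height of the climb, and its convention is this: barriers are counted from the reactant at its lowest located minimum; unless something else is named they are given in free energy (low modes after Grimme, 1 M), in the gas phase, at B3LYP-D3(BJ)/def2-SVP. The fragments lie at a reaction energy in free energy (low modes after Grimme, 1 M) between the separate, relaxed molecules of the two sides at B3LYP-D3(BJ)/def2-SVP in the gas phase that comes to 12.6 kcal/mol. A second functional on the same geometry yields a barrier in free energy (low modes after Grimme, 1 M) above the reactant at its lowest located minimum at ωB97X-D/def2-TZVP//B3LYP-D3(BJ)/def2-SVP in the gas phase that comes to 54.3 kcal/mol. The optimised structures themselves lead to a barrier in free energy (low modes after Grimme, 1 M) above the reactant at its lowest located minimum at B3LYP-D3(BJ)/def2-SVP in the gas phase that comes to 49.3 kcal/mol. Set against that number, the blind forecast of 40.0 kcal/mol for the barrier in free energy (low modes after Grimme, 1 M) above the reactant at its lowest located minimum at B3LYP-D3(BJ)/def2-SVP in the gas phase lies 9.3 kcal/mol under the calculated value.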